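What happens in `C/[C:2](N)=[CH:9]\[CH:1](O)[OH:8]>>C[C:2](N)([OH:8])/[CH:9]=[CH:1]/O`, and how much does its barrier depend on the calculation behind it?

The bond to make is C2-O8, and the bond to break is C1-O8. The steps classed with this one are steps that start from one molecule, taken from two public data sets and computed anew; they share one pattern of bonds with it: a carbon-oxygen bond forms, a carbon-oxygen bond breaks, a carbon-carbon single bond becomes a double bond and a carbon-carbon double bond becomes a single bond. The class takes in which changing bonds share an atom and leaves out all else in a structure; in size the members go up to 10 non-hydrogen atoms.

Now for the step itself. The reactant is an open chain of four carbons. At one end, a methyl group stands on C2, which also carries an amino group and is joined by a double bond to C9. C9 bears one hydrogen and links C2 to C1, the other end of the chain. C1 carries one hydrogen and two hydroxy groups, and O8 is the oxygen of one of them. The two bonds named at the start share O8, which takes its hydrogen along from C1 to C2. C2-C9 drops to a single bond, and C1-C9 rises to a double bond. At the saddle point, C1, C9, C2 and O8 are the reacting atoms, and they form a ring of four atoms. In the product, C2 bears the methyl group, the amino group and the new hydroxy group of O8, all on single bonds, and C1 bears one hydrogen, the other hydroxy group and the new double bond to C9.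

Electronic energies in the gas phase, barriers from the minimum at the reactant end of the path; both levels on geometries from B3LYP-D3(BJ)/def2-SVP. This step's barrier is 58.8 kcal/mol at M06-2X/def2-TZVP and 54.5 kcal/mol at ωB97M-V/def2-TZVP: it moves by -4.3 kcal/mol. Over 302 steps of the class, computed alike, that change has a median of -3.6 kcal/mol; its middle eight tenths run from -4.7 kcal/mol to -2.9 kcal/mol: this step lies inside that span. For a next step of this class computed alike, add the class's median to its barrier at M06-2X/def2-TZVP and allow 1.1 kcal/mol either way for the barrier at ωB97M-V/def2-TZVP: it held in eight of ten or more of these steps. Left as it stands, this step's 58.8 kcal/mol at M06-2X/def2-TZVP lies 4.3 kcal/mol from its barrier at ωB97M-V/def2-TZVP; with the median added the sum reads 55.2 kcal/mol and misses by 0.7 kcal/mol: within the allowance. This step is one of the 302 steps counted.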